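`CS[C:4]([O:9][CH2:3][C:6](C1CC1)=[CH2:1])=[S:5]`

Six atoms make up the ring in which the bonds change: C1, C6, C3, O9, C4 and S5, joined in that order in the reactant, with an open gap between S5 and C1. The step as drawn is `CS[C:4]([O:9][CH2:3][C:6](C1CC1)=[CH2:1])=[S:5]>>CS[C:4](=[O:9])[S:5][CH2:1][C:6](C1CC1)=[CH2:3]`. In the reactant, C3 carries O9, C4 carries O9, S5 and a methylsulfanyl group, and C6 carries the cyclopropyl group beside its double bond to C1. Reading across the arrow, S5-C1 forms and O9-C3 breaks. In the same step, C4-O9 rises to a double bond, S5-C4 drops to a single bond, C3-C6 rises to a double bond and C6-C1 drops to a single bond. The step drawn here, read from left to right, is a concerted [3,3] rearrangement of an O-allylic thiono compound to the S-allylic thiolo compound. At the saddle point the six atoms lie roughly as in the boat form of cyclohexane, not as in its chair form.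

How high does that saddle point stand above the reactant? How far does the figure move when the kind of energy changes, and how far when the same geometries are taken to other levels? One convention comes first: barriers are counted from the reactant at its lowest located minimum; unless something else is named they are given in electronic energy, in the gas phase, at ωB97M-V/def2-TZVP//B3LYP-D3(BJ)/def2-SVP. For the bare electronic energy the calculation finds a 31.5 kcal/mol barrier in electronic energy above the reactant at its lowest located minimum at ωB97M-V/def2-TZVP//B3LYP-D3(BJ)/def2-SVP in the gas phase.

Zero-point energy is the vibrational energy that a molecule retains even in its lowest vibrational state. With that term the step carries a 29.9 kcal/mol barrier in electronic energy with zero-point energy above the reactant at its lowest located minimum at ωB97M-V/def2-TZVP//B3LYP-D3(BJ)/def2-SVP in the gas phase. Going from electronic energy to electronic energy with zero-point energy at B3LYP-D3(BJ)/def2-SVP in the gas phase lowers the barrier, counted from the reactant at its lowest located minimum, by 1.6 kcal/mol. The next kind is enthalpy, where the step has a 29.7 kcal/mol barrier in enthalpy above the reactant at its lowest located minimum at ωB97M-V/def2-TZVP//B3LYP-D3(BJ)/def2-SVP in the gas phase. Going from electronic energy to enthalpy at B3LYP-D3(BJ)/def2-SVP in the gas phase lowers the barrier, counted from the reactant at its lowest located minimum, by 1.8 kcal/mol.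

Free energy brings two further choices, the treatment of the low modes and the standard state. The harmonic treatment yields a 30.6 kcal/mol barrier in free energy (harmonic, 1 atm) above the reactant at its lowest located minimum at ωB97M-V/def2-TZVP//B3LYP-D3(BJ)/def2-SVP in the gas phase. Going from electronic energy to free energy (harmonic, 1 atm) at B3LYP-D3(BJ)/def2-SVP in the gas phase moves the barrier, counted from the reactant at its lowest located minimum, by 0.9 kcal/mol, which counts as about the same. With the low modes treated after Grimme, the step has a 30.3 kcal/mol barrier in free energy (low modes after Grimme, 1 atm) above the reactant at its lowest located minimum at ωB97M-V/def2-TZVP//B3LYP-D3(BJ)/def2-SVP in the gas phase. Going from electronic energy to free energy (low modes after Grimme, 1 atm) at B3LYP-D3(BJ)/def2-SVP in the gas phase lowers the barrier, counted from the reactant at its lowest located minimum, by 1.2 kcal/mol. The standard state comes next. Under the other standard state, the harmonic treatment yields a 30.6 kcal/mol barrier in free energy (harmonic, 1 M) above the reactant at its lowest located minimum at ωB97M-V/def2-TZVP//B3LYP-D3(BJ)/def2-SVP in the gas phase. Going from electronic energy to free energy (harmonic, 1 M) at B3LYP-D3(BJ)/def2-SVP in the gas phase moves the barrier, counted from the reactant at its lowest located minimum, by 0.9 kcal/mol, which counts as about the same. The treatment after Grimme then yields a 30.3 kcal/mol barrier in free energy (low modes after Grimme, 1 M) above the reactant at its lowest located minimum at ωB97M-V/def2-TZVP//B3LYP-D3(BJ)/def2-SVP in the gas phase. Going from electronic energy to free energy (low modes after Grimme, 1 M) at B3LYP-D3(BJ)/def2-SVP in the gas phase lowers the barrier, counted from the reactant at its lowest located minimum, by 1.2 kcal/mol.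

The remaining question concerns the level, with the structures left untouched. With the saddle point and the minima on both sides kept as optimised at B3LYP-D3(BJ)/def2-SVP, the barrier in electronic energy above the reactant at its lowest located minimum in the gas phase comes to 25.9 kcal/mol at B3LYP-D3(BJ)/def2-SVP, 27.9 kcal/mol at PBE0-D3(BJ)/def2-TZVP, 29.9 kcal/mol at ωB97X-D/6-311+G(d,p), 31.2 kcal/mol at ωB97X-D/def2-TZVP and 31.5 kcal/mol at ωB97M-V/def2-TZVP. Each of these can also be set against the level of the geometry itself. For the first comparison, going from B3LYP-D3(BJ)/def2-SVP to PBE0-D3(BJ)/def2-TZVP//B3LYP-D3(BJ)/def2-SVP, in electronic energy in the gas phase, raises the barrier, counted from the reactant at its lowest located minimum, by 2.0 kcal/mol. In the second, going from B3LYP-D3(BJ)/def2-SVP to ωB97X-D/6-311+G(d,p)//B3LYP-D3(BJ)/def2-SVP, in electronic energy in the gas phase, raises the barrier, counted from the reactant at its lowest located minimum, by 4.0 kcal/mol. In the third, going from B3LYP-D3(BJ)/def2-SVP to ωB97X-D/def2-TZVP//B3LYP-D3(BJ)/def2-SVP, in electronic energy in the gas phase, raises the barrier, counted from the reactant at its lowest located minimum, by 5.3 kcal/mol.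

The step closes with a reaction energy of -9.5 kcal/mol in electronic energy between the minima at the two ends of the path at B3LYP-D3(BJ)/def2-SVP in the gas phase. It also has a reaction energy of -10.9 kcal/mol in electronic energy between the minima at the two ends of the path at ωB97M-V/def2-TZVP//B3LYP-D3(BJ)/def2-SVP in the gas phase.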